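At the reactant end of the path, where no bond has started to change, stand two intact molecules, and the reaction as drawn is `C[c:11]1[n:8][n:4][cH:6][n:9][n:7]1.C/[CH:3]=[CH:10]/[N+](=O)[O-]>>C[C@@:11]12[N:8]=[N:4][C@@H:6]([N:9]=[N:7]1)[C@@H:3](C)[C@@H:10]2[N+](=O)[O-]`. As drawn, from left to right, this step is a Diels-Alder reaction of an azine with an alkene. The azine is `C[c:11]1[n:8][n:4][cH:6][n:9][n:7]1`, a six-membered ring of four nitrogen atoms and two carbon atoms. Its atoms run C11, N8, N4, C6, N9, N7 and back to C11, so the two carbon atoms are separated by two nitrogen atoms on each side. C11 bears a methyl group and C6 bears a hydrogen atom; the four nitrogen atoms bear no substituent. The alkene is `C/[CH:3]=[CH:10]/[N+](=O)[O-]`, whose double bond joins C3 and C10. C3 bears a methyl group and a hydrogen atom. C10 bears a nitro group, attached through its nitrogen atom, and a hydrogen atom. As drawn, the methyl and nitro groups stand trans across the double bond.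

Two bonds form in this step: C11-C10 and C6-C3. The methyl-bearing carbon of the azine is thus joined to the nitro-bearing carbon of the alkene, and the hydrogen-bearing carbon of the azine to the methyl-bearing carbon of the alkene. No bond breaks. In the same step, C10-C3 drops to a single bond. Around the azine, C11-N7, C11-N8, N9-C6 and N4-C6 each drop to a single bond, while N7-N9 and N8-N4 each rise to a double bond.

The product is `C[C@@H:3]1[C@H:6]2[N:4]=[N:8][C@:11](C)([N:7]=[N:9]2)[C@H:10]1[N+](=O)[O-]`, a bicyclic structure that keeps all four nitrogen atoms. C11 and C6 are its bridgehead atoms, linked by three bridges of two atoms each: N8 and N4, N7 and N9, and C10 and C3. C11 now bears its methyl group and three ring bonds, to N7, N8 and C10. C6 keeps its hydrogen atom and has ring bonds to N4, N9 and C3. The nitro group on C10 stands next to the bridgehead C11, and the methyl group on C3 stands next to the bridgehead C6.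

At B3LYP-D3(BJ)/def2-SVP in the gas phase: electronic energies, counted from the complex of the two partners; a bond's progress is the share made of its change in Wiberg bond order between the path's two ends. This step's barrier is 20.4 kcal/mol and its reaction energy -10.4 kcal/mol. The saddle point in numbers: C11-C10 2.18 Å (bond order 0.36) and C6-C3 2.06 Å (bond order 0.41). The 210 steps of its class, computed alike, have a median of 42% for how far the two forming bonds have come at the saddle point, and eight of ten lie between 39% and 44%; here it is 41% on the mean: this step lies inside that span. Halved at the median of their reaction energies, -7.0 kcal/mol, these steps show a median of 41% at the saddle points of the more downhill half and of 43% in the other half: in this class the bonds have come less far at the saddle points of the more downhill steps; this step is of the more downhill half. Three classes, computed alike and ordered by their median reaction energies, each with that median and, behind it, the median of how far the bonds have come at its saddle points: a 1,3-dipolar cycloaddition of a nitrile oxide to an alkyne, 118 steps: -76.2 kcal/mol, 18%; a [3,3]-sigmatropic rearrangement of an allylic imidate to an amide (the Overman type), 90 steps: -19.1 kcal/mol, 45%; this step's class, 210 steps: -7.0 kcal/mol, 42%. Eight of ten or more of the steps of this step's class keep within 3 points of its median; allow for as much on a next step of the class; less far the more downhill that next step is. With the geometries unchanged, a better level, ωB97M-V/def2-TZVP, gives this step a reaction energy of -16.3 kcal/mol. At ωB97M-V/def2-TZVP the median reaction energy for this step's class would be about -13 kcal/mol in place of -7.0 kcal/mol.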